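`Cc1c(cccc1Cl)NC(=O)c1n[n:9][n:8]([c:7]1[CH3:6])-[c:2]1[c:4]([Cl:5])ccc[cH:1]1`

A benzene ring and a triazole are joined by the single bond N8-C2, and Cl5 sits on C4 of that benzene ring. The triazole also carries a methyl group on C7 and an amide whose nitrogen leads to a second benzene ring, which bears its own methyl group and chlorine. The molecule is drawn here: `Cc1c(cccc1Cl)NC(=O)c1n[n:9][n:8]([c:7]1[CH3:6])-[c:2]1[c:4]([Cl:5])ccc[cH:1]1`. Start and end are drawn alike, and the motion is a turn about N8-C2, with the amide arm carried along on the triazole. What happens here is a turn around the bond linking two aromatic rings, through the plane. Of the four atoms beside the axis, N9 is bare, C7 bears a methyl group, C1 bears a hydrogen and C4 bears a chlorine. The neural network potential OrbMol v2 yielded both energies and geometries.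

The forecaster began with the neighbours of the moving bond and judged the methyl group and Cl5 the only bulky ones, with H1 and the bare N9 as small partners. At the start, the forecaster reasoned, both bulky groups avoided the opposite ring, which left the rings close to perpendicular, and the weak conjugation across the bond could not hold them flatter. Some easing from exact perpendicularity seemed likely, as the sides of the bond were unequal. The flat form computed here was taken as the easier passage, as it kept the methyl group and the chlorine on opposite sides, with the methyl group pressing against H1 and Cl5 meeting the lone pair of N9. The outward splay of the bonds of the five-membered ring appeared to relieve the methyl contact, and the chlorine contact seemed mostly electrostatic and not severe sterically. Regained conjugation and bending of the bonds were credited with returning part of the cost, the amide was dismissed as too remote to matter, and the forecaster settled on a moderate barrier.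

The calculation followed the turn from the first minimum through the transition state to the second minimum. At the transition state C7 faces C1 and N9 faces C4. In the first minimum the angle between the two ring planes is about 75°, at the transition state 0°, in the second minimum about 75°. For the twist at the start the guess, 75°, equals what was computed. At the saddle point the torsion angle C7-N8-C2-C4 comes to 180°. H6 belongs to the methyl group on C7. Where C7 passes C1, H6···H1 closes to 2.02 Å in the transition state, and where N9 passes C4, N9···Cl5 closes to 2.82 Å at the saddle point. The potential imitates ωB97M-V/def2-TZVPD. N8-C2 goes from 1.42 Å in the first minimum to 1.44 Å at the saddle point and to 1.42 Å in the second minimum. At the saddle point the angle N9-N8-C2 comes to 119°; it is 120° in the first minimum and 120° in the second minimum. Barriers start from the first minimum, in gas-phase electronic energy. The passage carries a 12.3 kcal/mol barrier. The barrier belongs to a single initial conformer. The guess of 7.5 kcal/mol for the barrier turned out 4.8 kcal/mol too low. The end minus the start comes to 0.0 kcal/mol, and the two count as level. The passage with C7 facing C4 was not computed.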